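`C[CH:1]([OH:2])[CH:7](O)[O:5]O`

How far does the barrier of this step move between two kinds of calculation, and what do I allow for on a next step of its class?

Look first at what is drawn around the reacting atoms: a hydroxyl group on C1 and a hydroperoxy group on its neighbour C7, in `C[CH:1]([OH:2])[CH:7](O)[O:5]O>>C[CH:1]([O:5]O)[CH:7](O)[OH:2]`. In this step, as in every member of its class, two carbon-oxygen bonds form and two carbon-oxygen bonds break; the members are steps that start from one molecule, all from two public data sets and recomputed here. Of a structure only the changing bonds, and which of them have an atom in common, decide on membership; 9 non-hydrogen atoms is the largest member's size.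

The reactant is a chain of three carbons, with a methyl group at one end on C1, which also bears one hydrogen. C7, at the other end, bears one hydrogen and a second hydroxyl group beside the hydroperoxy group. O5 is the oxygen of that hydroperoxy group bonded to C7, and its partner oxygen carries a hydrogen. O2 is the hydroxyl oxygen on C1. The reacting atoms are C1, C7, O2 and O5, and C1 and C7 are bonded to each other. C1-O2 breaks, and C7-O5 breaks. C7-O2 forms, and C1-O5 forms. At the saddle point the reacting atoms form a ring of four atoms. In the product the new bonds place the hydroperoxy group on C1, through O5, and O2 on C7, which now bears two hydroxyl groups.

Both barriers are electronic energies in the gas phase, counted from the minimum at the reactant end of the path, on geometries from B3LYP-D3(BJ)/def2-SVP. The barrier of this step: 73.1 kcal/mol at B3LYP/def2-SVP; 72.9 kcal/mol at B3LYP-D3(BJ)/def2-SVP; the move, -0.2 kcal/mol. For that change the class's median is -0.3 kcal/mol over 127 steps computed alike; eight of ten lie between -0.6 kcal/mol and 0.0 kcal/mol; this step lies inside that span. A small median move, -0.3 kcal/mol: the allowance is what to mind; take the barrier at B3LYP/def2-SVP of a next step computed alike and add the median of its class; the barrier at B3LYP-D3(BJ)/def2-SVP should lie within 0.3 kcal/mol of that: the sum lay that near in eight of ten or more of the steps counted. This step's own barriers, 73.1 kcal/mol at B3LYP/def2-SVP and 72.9 kcal/mol at B3LYP-D3(BJ)/def2-SVP, differ by 0.2 kcal/mol; the class's median added gives a sum of 72.8 kcal/mol, 0.1 kcal/mol away: within the allowance. The 127 steps counted include this step.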